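I start with the drawing: `[CH:2]#[N+:9][NH-:7].C1COC(C[C:6]#[CH:4])O1>>C1COC(C[c:6]2[nH:7][n:9][cH:2][cH:4]2)O1`. Of the four atoms that take new bonds, C2, N7 and C4 each carry one hydrogen as their sole substituent. C6 is the one with a real group on it: a methylene that leads to a ring of five atoms holding two oxygens, and that ring comes through unchanged. N9 stands between C2 and N7 with a formal plus charge, and N7 has the formal minus charge. The alkyne is terminal, with C4 at its end. C2-C4 and N7-C6 are the new bonds, and the product has a new ring of five atoms in which N9 and N7 are neighbours and N7 keeps its hydrogen. The step drawn here, read from left to right, is a 1,3-dipolar cycloaddition of a nitrile imine to an alkyne.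

The saddle point of this step, where the reacting atoms form a ring of five atoms, was optimised at B3LYP-D3(BJ)/def2-SVP, along with the minima on both sides. Every other level here is a single-point energy on those structures. How high is the climb to that saddle point? How far does the number shift from level to level? What becomes of the reaction energy? Energies are given in electronic energy at B3LYP-D3(BJ)/def2-SVP in the gas phase and a barrier is counted from the separated molecules, unless something else is named.

Start with the shifts, and with a neighbour on the same basis set: in electronic energy in the gas phase, the change from B3LYP-D3(BJ)/def2-SVP to B3LYP/def2-SVP//B3LYP-D3(BJ)/def2-SVP raises the barrier, counted from the separated molecules, by 3.9 kcal/mol. Next comes a change of basis set alone: in electronic energy in the gas phase, the change from B3LYP-D3(BJ)/def2-SVP to B3LYP-D3(BJ)/6-31G(d)//B3LYP-D3(BJ)/def2-SVP lowers the barrier, counted from the separated molecules, by 1.5 kcal/mol. Now a different functional and a different basis set at once: in electronic energy in the gas phase, the change from B3LYP-D3(BJ)/def2-SVP to M06-2X/6-311+G(d,p)//B3LYP-D3(BJ)/def2-SVP raises the barrier, counted from the separated molecules, by 2.7 kcal/mol. Back on the original basis set, with a different functional: in electronic energy in the gas phase, the change from B3LYP-D3(BJ)/def2-SVP to PBE0-D3(BJ)/def2-SVP//B3LYP-D3(BJ)/def2-SVP moves the barrier, counted from the separated molecules, by 0.5 kcal/mol: the two values count as about the same.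

Now the barriers themselves, in the same sequence of levels. In the calculation, keeping the structures of the saddle point and of the minima on both sides as B3LYP-D3(BJ)/def2-SVP gave them, the barrier in electronic energy above the separated molecules in the gas phase is 7.0 kcal/mol at B3LYP-D3(BJ)/def2-SVP, 10.9 kcal/mol at B3LYP/def2-SVP, 5.5 kcal/mol at B3LYP-D3(BJ)/6-31G(d), 9.7 kcal/mol at M06-2X/6-311+G(d,p) and 6.5 kcal/mol at PBE0-D3(BJ)/def2-SVP.

The whole step remains, from the separate starting molecules to the finished ring. At the level of the optimisation the calculation arrives at a reaction energy that comes to -113.8 kcal/mol between the separate, relaxed molecules of the two sides, in electronic energy at B3LYP-D3(BJ)/def2-SVP in the gas phase. The same structures also carry a reaction energy that comes to -109.3 kcal/mol between the separate, relaxed molecules of the two sides, in electronic energy at B3LYP/def2-SVP//B3LYP-D3(BJ)/def2-SVP in the gas phase. A change of basis set gives a reaction energy that comes to -114.1 kcal/mol between the separate, relaxed molecules of the two sides, in electronic energy at B3LYP-D3(BJ)/6-31G(d)//B3LYP-D3(BJ)/def2-SVP in the gas phase. The next single point comes to a reaction energy that comes to -113.4 kcal/mol between the separate, relaxed molecules of the two sides, in electronic energy at M06-2X/6-311+G(d,p)//B3LYP-D3(BJ)/def2-SVP in the gas phase. The remaining one stands at a reaction energy that comes to -124.9 kcal/mol between the separate, relaxed molecules of the two sides, in electronic energy at PBE0-D3(BJ)/def2-SVP//B3LYP-D3(BJ)/def2-SVP in the gas phase.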